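Take the structures as drawn, and begin with what sits on the reacting atoms in `[BH3-:6][NH3+:5].CC(C)/[CH:9]=[N:4]/C>>[BH2:6][NH2:5].CC(C)[CH2:9][NH:4]C`. The step drawn here, read from left to right, is a transfer of two hydrogens from an amine borane to an imine.

What do you see on the left of the arrow? The amine borane `[BH3-:6][NH3+:5]` is one boron-nitrogen bond with only hydrogens on its two ends: three on B6, among them H6, and three on N5, among them H5. As drawn, B6 carries a formal negative charge and N5 a formal positive charge.

And the partner? The imine `C/[N:4]=[CH:9]/C(C)C` has its double bond between C9 and N4. C9 bears one hydrogen and an isopropyl group. N4 bears a methyl group and no hydrogen. None of these structures holds a ring.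

Which bonds have to change? You can answer that by taking the two named hydrogens one at a time. Take H5: H5-N5 breaks and H5-N4 forms, which hands this hydrogen from one nitrogen to the other. Now take H6: B6-H6 breaks and H6-C9 forms, which hands it from boron to carbon. Each end of the imine double bond receives one hydrogen, and C9-N4 drops to a single bond.

What is new on the right? In the amine `C[NH:4][CH2:9]C(C)C`, N4 now bears the former H5 as well as its methyl group, and C9 now bears the former H6 as well as its own hydrogen and the isopropyl group. In the other product, `[BH2:6][NH2:5]`, B6 and N5 each bear two hydrogens, and as drawn neither atom carries a formal charge.

In this class two molecules meet at the saddle point; level, geometries and harmonic frequencies: B3LYP-D3(BJ)/def2-SVP; ideal gases, 298.15 K, 1 atm each; barriers count from the separated molecules. Added here are the changes in zero-point energy and thermal enthalpy and the entropy term, which is minus the temperature times the change in entropy. The barrier goes from 4.7 kcal/mol in electronic energy to 14.4 kcal/mol in free energy: by +9.7 kcal/mol. By itself the entropy term is +12.1 kcal/mol: two molecules that moved freely are one unit at the saddle point, and that motion is now vibration. Over 51 counted reactions of the class: a median of +10.0 kcal/mol, +9.1 kcal/mol to +11.7 kcal/mol for four in five; here it lies inside that range. What to try on a further reaction of the class: add 10.0 kcal/mol, allow a margin of 1.7 kcal/mol; at least four cases in five stayed inside that. Here: 4.7 kcal/mol plus 10.0 kcal/mol makes 14.7 kcal/mol, against 14.4 kcal/mol computed: 0.3 kcal/mol apart, inside the margin.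

How often such an estimate holds was counted on some computed cases of the class; for further cases it may hold less often.

B3LYP-D3(BJ)/def2-SVP puts this step's electronic barrier too low: on the same geometries ωB97M-V/def2-TZVP gives 11.8 kcal/mol.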